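Two molecules are drawn, and the groups on their reacting atoms can be read directly. In `C[CH2:3][OH:6]`, C3 bears a methyl group, H3 and the hydroxyl oxygen O6, which carries H6. In `COC(=O)CC[C:5](C)=[O:7]`, C5 bears a methyl group, the carbonyl oxygen O7 and a two-carbon chain that ends in an ester group. The reaction as drawn is `C[CH2:3][OH:6].COC(=O)CC[C:5](C)=[O:7]>>C[CH:3]=[O:6].COC(=O)CC[C@@H:5](C)[OH:7]`.

As drawn, from left to right, this step is an uncatalysed transfer of two hydrogens from an alcohol to a carbonyl group. H3 moves from C3 to C5, and H6 moves from O6 to O7. The bonds H3-C3 and O6-H6 break, while H3-C5 and H6-O7 form. C3-O6 rises to a double bond, and C5-O7 drops to a single bond.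

The forecaster reasoned that the carbonyl group at C5 would have to be pyramidalized before that carbon could take up H3. The forecaster thought the carbon-hydrogen bond at C3 strong and nonpolar. The forecaster pictured a tight cyclic arrangement that compressed the two partners. The forecaster argued that such a shift would be costly with no metal center or acid to help. For the reaction energy, the forecaster reasoned that the bond changes would nearly cancel. The forecaster argued that two alkyl substituents would stabilize a ketone carbonyl group somewhat more than an aldehyde carbonyl group. The forecaster concluded that the step would be slightly uphill.

From here on, what follows is electronic energy at ωB97M-V/def2-TZVP on geometries from B3LYP-D3(BJ)/def2-SVP in the gas phase, with each barrier counted from the separated molecules, wherever nothing else is named. The calculation gives the saddle point a 31.6 kcal/mol barrier in electronic energy above the separated molecules at ωB97M-V/def2-TZVP//B3LYP-D3(BJ)/def2-SVP in the gas phase. The blind forecast of 42.0 kcal/mol for the barrier in electronic energy above the separated molecules at ωB97M-V/def2-TZVP//B3LYP-D3(BJ)/def2-SVP in the gas phase proved 10.4 kcal/mol too high.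

The two partners also form a complex at the reactant end of the path, and this gives a second place to start the count. Counted from the complex of the two partners the barrier in electronic energy at B3LYP-D3(BJ)/def2-SVP in the gas phase is 11.2 kcal/mol higher than counted from the separated molecules. The depth of the complex is no sharp number here: in a double-zeta basis close partners borrow each other's basis functions, and that lowers both the complex and the transition state by a few kcal/mol against the separated molecules. The reference method gives this count as well. In the calculation, the same saddle point carries a 37.3 kcal/mol barrier in electronic energy above the complex of the two partners at ωB97M-V/def2-TZVP//B3LYP-D3(BJ)/def2-SVP in the gas phase.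

Next the geometries stay fixed and the method changes. With the saddle point and the minima on both sides kept as optimised at B3LYP-D3(BJ)/def2-SVP, the barrier in electronic energy above the separated molecules in the gas phase comes to 22.1 kcal/mol at B3LYP-D3(BJ)/def2-SVP, 28.5 kcal/mol at M06-2X/6-31G(d), 20.5 kcal/mol at PBE0-D3(BJ)/def2-SVP, 29.7 kcal/mol at ωB97X-D/6-311+G(d,p) and 31.6 kcal/mol at ωB97M-V/def2-TZVP. Going from B3LYP-D3(BJ)/def2-SVP to M06-2X/6-31G(d)//B3LYP-D3(BJ)/def2-SVP, in electronic energy in the gas phase, raises the barrier, counted from the separated molecules, by 6.4 kcal/mol, while going from B3LYP-D3(BJ)/def2-SVP to PBE0-D3(BJ)/def2-SVP//B3LYP-D3(BJ)/def2-SVP, in electronic energy in the gas phase, lowers the barrier, counted from the separated molecules, by 1.6 kcal/mol. Going from B3LYP-D3(BJ)/def2-SVP to ωB97X-D/6-311+G(d,p)//B3LYP-D3(BJ)/def2-SVP, in electronic energy in the gas phase, raises the barrier, counted from the separated molecules, by 7.6 kcal/mol.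

Two continuum descriptions of each of two solvents close the comparison. Going from the gas phase to a conductor-like polarizable continuum model of acetonitrile at B3LYP-D3(BJ)/def2-SVP, in electronic energy, raises the barrier, counted from the separated molecules, by 2.6 kcal/mol, and going from the gas phase to the SMD (solvation model based on density) continuum model of acetonitrile at B3LYP-D3(BJ)/def2-SVP, in electronic energy, raises the barrier, counted from the separated molecules, by 2.0 kcal/mol. Going from the gas phase to a conductor-like polarizable continuum model of toluene at B3LYP-D3(BJ)/def2-SVP, in electronic energy, raises the barrier, counted from the separated molecules, by 1.4 kcal/mol, and going from the gas phase to the SMD (solvation model based on density) continuum model of toluene at B3LYP-D3(BJ)/def2-SVP, in electronic energy, raises the barrier, counted from the separated molecules, by 1.6 kcal/mol.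

The path closes with a reaction energy of 2.6 kcal/mol in electronic energy between the minima at the two ends of the path at ωB97M-V/def2-TZVP//B3LYP-D3(BJ)/def2-SVP in the gas phase. The same minima show a reaction energy of 3.7 kcal/mol in electronic energy between the minima at the two ends of the path at B3LYP-D3(BJ)/def2-SVP in the gas phase. The step carries a reaction energy of 3.1 kcal/mol in electronic energy between the separate, relaxed molecules of the two sides at ωB97M-V/def2-TZVP//B3LYP-D3(BJ)/def2-SVP in the gas phase. The blind forecast of 4.0 kcal/mol for the reaction energy in electronic energy between the separate, relaxed molecules of the two sides at ωB97M-V/def2-TZVP//B3LYP-D3(BJ)/def2-SVP in the gas phase proved 0.9 kcal/mol too high, which counts as a hit.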